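Let us start from what is drawn. The diene `[CH2:8]=[CH:9]/[CH:3]=[CH:1]/Br` runs C1, C3, C9, C8: C1 carries the bromine, and C8 is a bare methylene end. The aldehyde `[O:4]=[CH:7]C1CC1` has a cyclopropyl group on its carbonyl carbon C7, with O4 beside it. In the product `Br[C@@H:1]1[CH:3]=[CH:9][CH2:8][O:4][C@@H:7]1C1CC1` the bromine and the cyclopropyl group stand on neighbouring ring carbons, and the oxygen sits in the ring. Two bonds form: C1-C7 is a new bond and C8-O4 is a new bond. C3-C9 rises to a double bond, while C1-C3, C9-C8 and C7-O4 each drop to a single bond. The reacting atoms form a ring of six atoms at the transition state, and its shape is endo.

How high would we put the climb before seeing any number? The forecaster reasoned that a plain aldehyde should be a poor partner for a diene without a strongly donating group. It thought that the bromine would neither help nor hurt the diene much. The cyclopropyl group was expected to blunt the electrophilic character of the carbonyl slightly. For the reaction energy the forecaster argued that trading two pi bonds for two sigma bonds should release energy, but that the strong carbonyl pi bond would make the exchange pay out less than with carbon partners alone. It reasoned that the lost conjugation of the diene should take away a bit more.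

Before we write an energy on the board, the convention: barriers are counted from the separated molecules; unless something else is named they are given in electronic energy, in the gas phase, at ωB97M-V/def2-TZVP//B3LYP-D3(BJ)/def2-SVP. For this saddle point we then have a barrier in electronic energy above the separated molecules at ωB97M-V/def2-TZVP//B3LYP-D3(BJ)/def2-SVP in the gas phase that comes to 27.1 kcal/mol. On that height, the blind forecast of 27.0 kcal/mol for the barrier in electronic energy above the separated molecules at ωB97M-V/def2-TZVP//B3LYP-D3(BJ)/def2-SVP in the gas phase was 0.1 kcal/mol too low, which counts as a hit. The other side of the step shows a -25.3 kcal/mol reaction energy in electronic energy between the separate, relaxed molecules of the two sides at ωB97M-V/def2-TZVP//B3LYP-D3(BJ)/def2-SVP in the gas phase. The blind forecast of -19.0 kcal/mol for the reaction energy in electronic energy between the separate, relaxed molecules of the two sides at ωB97M-V/def2-TZVP//B3LYP-D3(BJ)/def2-SVP in the gas phase was 6.3 kcal/mol too high.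

Now we keep the same saddle point and change the kind of energy. Going from electronic energy to electronic energy with zero-point energy at B3LYP-D3(BJ)/def2-SVP in the gas phase raises the barrier, counted from the separated molecules, by 2.1 kcal/mol. The enthalpy of activation is the difference in enthalpy between the saddle point and the starting molecules, meaning the electronic energy with zero-point and thermal terms included. Here we find a barrier in enthalpy above the separated molecules at ωB97M-V/def2-TZVP//B3LYP-D3(BJ)/def2-SVP in the gas phase that comes to 28.2 kcal/mol. The next kind brings a barrier in free energy (harmonic, 1 atm) above the separated molecules at ωB97M-V/def2-TZVP//B3LYP-D3(BJ)/def2-SVP in the gas phase that comes to 42.6 kcal/mol. With the low modes treated differently we get a barrier in free energy (low modes after Grimme, 1 atm) above the separated molecules at ωB97M-V/def2-TZVP//B3LYP-D3(BJ)/def2-SVP in the gas phase that comes to 43.1 kcal/mol. Changing the standard state as well leaves a barrier in free energy (low modes after Grimme, 1 M) above the separated molecules at ωB97M-V/def2-TZVP//B3LYP-D3(BJ)/def2-SVP in the gas phase that comes to 41.2 kcal/mol.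

Next, the level of theory: on the geometries optimised at B3LYP-D3(BJ)/def2-SVP, the saddle point's and those of the minima on both sides, the barrier in electronic energy above the separated molecules in the gas phase comes to 21.9 kcal/mol at B3LYP-D3(BJ)/def2-SVP, 31.1 kcal/mol at B3LYP/6-31G(d), 25.9 kcal/mol at B3LYP-D3(BJ)/def2-TZVP, 23.0 kcal/mol at PBE0-D3(BJ)/def2-TZVP and 27.1 kcal/mol at ωB97M-V/def2-TZVP. Against the geometry's own level, set against B3LYP-D3(BJ)/def2-SVP, B3LYP/6-31G(d)//B3LYP-D3(BJ)/def2-SVP raises the barrier, counted from the separated molecules, by 9.2 kcal/mol, both in electronic energy in the gas phase. Likewise, set against B3LYP-D3(BJ)/def2-SVP, PBE0-D3(BJ)/def2-TZVP//B3LYP-D3(BJ)/def2-SVP raises the barrier, counted from the separated molecules, by 1.1 kcal/mol, both in electronic energy in the gas phase.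

The medium closes the round. Going from the gas phase to the SMD (solvation model based on density) continuum model of toluene at B3LYP-D3(BJ)/def2-SVP, in electronic energy, raises the barrier, counted from the separated molecules, by 1.1 kcal/mol. Going from the gas phase to the SMD (solvation model based on density) continuum model of acetonitrile at B3LYP-D3(BJ)/def2-SVP, in electronic energy, raises the barrier, counted from the separated molecules, by 1.3 kcal/mol.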